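On first sight of the two structures, the forecaster thought of a single reorganisation within one chain. Drawn in full, the step runs `F[C:4]([CH2:3][C@@H:7](c1ccccc1)[CH:8]=[CH2:1])=[CH2:2]>>F[C:4](=[CH2:3])[CH2:2][CH2:1]/[CH:8]=[CH:7]/c1ccccc1`. In the reactant, C7 carries the phenyl ring and is bonded to both C3 and C8. C8 is doubly bonded to C1, while C3 is bonded to C4, the carbon that carries the fluorine and is doubly bonded to C2. Reading across to the product, C7-C3 breaks and C1-C2 forms. C8-C7 and C3-C4 each rise to a double bond, while C1-C8 and C4-C2 each drop to a single bond.

The step drawn here, read from left to right, is a Cope rearrangement.

The forecaster pictured a cyclic passage through a chair-shaped arrangement of six atoms. It pictured two allyl-like fragments stacked over one another. The forecaster reasoned that C7 would be a terminus of one such fragment. It argued that the phenyl group on C7 should stabilise the delocalised character of that unit. The forecaster expected a barrier somewhat below that of a plain hexadiene. It also reasoned that the phenyl group should push the transition state toward the loosened, dissociative side. The forecaster expected C7-C3 to be stretched further than C1-C2 for that reason. The forecaster judged that fluorine on the central carbon C4 of the other unit should have a small effect on barrier and geometry. It reasoned that conjugation of the new double bond with the phenyl ring should favour a transition state that was not late. The forecaster concluded that the transition state should be central despite the mild dissociative bias.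

The optimised transition state has a single imaginary frequency of 486i cm-1. Within that motion, C1-C2 makes up 55% of the stretching of the two forming and breaking bonds in the imaginary mode; C7-C3 makes up 45% of the stretching of the two forming and breaking bonds in the imaginary mode. For the new bond between the two alkene ends, the finished molecule has a C1-C2 distance of 1.55 Å at the product end of the path, and the saddle point has a C1-C2 distance of 2.18 Å at the transition state. The forecast of 2.05 Å for C1-C2 was 0.13 Å too short, which counts as a hit. For the bond between C7 and C3, the starting molecule has a C7-C3 distance of 1.55 Å at the reactant end of the path, and the saddle point has a C7-C3 distance of 2.11 Å at the transition state. The forecast of 2.15 Å for C7-C3 was 0.04 Å too long, which counts as a hit. Set side by side, C7-C3 at the transition state, 2.11 Å, is shorter than C1-C2, 2.18 Å. The forecast that C7-C3 would be stretched further than C1-C2 therefore does not hold.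

Distances alone leave open how the electrons are shared out over the six carbons of the chain. Bond orders are Wiberg bond orders in the IAO basis and charges are IAO charges, at B3LYP-D3(BJ)/def2-SVP. The saddle point carries a C1-C2 bond order of 0.39 at the transition state and a C7-C3 bond order of 0.45. The bonds drawn as becoming double show a C8-C7 bond order of 1.36 and a C3-C4 bond order of 1.38. The bonds drawn as becoming single show a C1-C8 bond order of 1.51 and a C4-C2 bond order of 1.45. The atoms can be read in the same way. The alkene end C1 holds -0.29 e on C1 at the reactant end of the path, then -0.25 e on C1 at the transition state. C7, the carbon with the phenyl ring, holds -0.10 e on C7 at the reactant end of the path, then -0.10 e on C7 at the transition state.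

How far has each bond travelled from one end of the path to the other? Here C1-C2 has covered 40% of the way to its product bond order, and C7-C3 has covered 53% of the way to its product bond order. On average the two forming and breaking bonds stand at 47% of their change in bond order, with a synchronicity of 0.86 at the transition state. Along the path the bonds change in one stage. On where the saddle point lies along the path, the blind forecast that the transition state would be central holds: the transition state is central.

The energies come next. The level is PBE0-D3(BJ)/def2-TZVP//B3LYP-D3(BJ)/def2-SVP in the gas phase, the energies are given in electronic energy and a barrier is counted from the minimum at the reactant end of the path, unless something else is named. The overall change for the step is a -5.6 kcal/mol reaction energy at PBE0-D3(BJ)/def2-TZVP//B3LYP-D3(BJ)/def2-SVP in the gas phase, in electronic energy, between the minima at the two ends of the path. For the climb to the saddle point, the calculation gives a 29.8 kcal/mol barrier at PBE0-D3(BJ)/def2-TZVP//B3LYP-D3(BJ)/def2-SVP in the gas phase, in electronic energy, above the minimum at the reactant end of the path. The blind forecast of 28.0 kcal/mol for the barrier in electronic energy above the minimum at the reactant end of the path at PBE0-D3(BJ)/def2-TZVP//B3LYP-D3(BJ)/def2-SVP in the gas phase was 1.8 kcal/mol too low, which counts as a hit.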